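`C[C:5]1(C)[O:2][CH:7]=[C:8]1F>>C[C:5](C)=[C:8](F)[CH:7]=[O:2]`

`C[C:5]1(C)[O:2][CH:7]=[C:8]1C=O>>C[C:5](C)=[C:8](C=O)[CH:7]=[O:2]`

The two reactions shown share their class: either one, taken from left to right as drawn, is a four-electron ring opening of a 2H-oxete.

In the fluoro member and the formyl member alike, the left-hand side is a four-membered ring of one oxygen and three carbons, and the right-hand side is an open chain. Ring order in both: O2, C5, C8, C7, closing back on O2, with two methyl groups on C5. O2-C5 breaks, so the ring is gone on the right. O2-C7 rises to a double bond, C8-C5 rises to a double bond, and C7-C8 drops to a single bond. One group is changed: the fluoro member carries a fluorine atom on C8, the formyl member a formyl group on C8. On both sides that group is bonded directly to C8, an atom of both C8-C5 and C7-C8. O2 is not next to the group: C7 or C5 lies between them. Worth noting for the formyl member: its right-hand side has two carbonyl groups on C8, the formyl group and the one at C7.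

One definition serves both members: right-hand side less left-hand side, taken between the reactant and the product, each at its lowest located minimum; neither the kind of energy nor the level changes: each number is an electronic reaction energy at B3LYP-D3(BJ)/def2-SVP; two reaction energies within 1.0 kcal/mol of each other are too close to call; otherwise the more negative one is named as the lower; reactants and products keep their gas-phase structures, and the solvent model is applied to these in a single-point calculation.

Taken in the gas phase, the reaction energy is -32.5 kcal/mol in the fluoro member's case and -18.8 kcal/mol in the formyl member's: the fluoro member is lower in reaction energy by 13.7 kcal/mol.

The reaction energies in a conductor-like polarizable continuum model of toluene are -32.7 kcal/mol (the fluoro member) and -18.9 kcal/mol (the formyl member); the difference comes to 13.8 kcal/mol, and the lower value belongs to the fluoro member.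

Run the formyl member's reaction forwards and the fluoro member's backwards, on paper: the energy of that exchange is the formyl member's reaction energy less the fluoro member's.

From the gas phase to the conductor-like model of toluene, -0.2 kcal/mol is the shift of the fluoro member's reaction energy and -0.1 kcal/mol that of the formyl member's; with its sign, the difference is +13.7 kcal/mol before and +13.8 kcal/mol after the change, 0.1 kcal/mol apart.

Within the class (367 counted pairs from 263 reactions), signs aside, the median is 0.5 kcal/mol for a reaction energy's shift and 0.3 kcal/mol for a difference's change, and 0.6 kcal/mol bounds the change in eight pairs out of ten; a lower member is named in the gas phase in 302 pairs; in the conductor-like model of toluene that member stays lower in 294, gives way in none, and the call is too close in 8; this pair was itself counted for the class.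

On a further pair from this class, the difference in the conductor-like model of toluene can be put equal to the one in the gas phase, a rule that is off by 0.6 kcal/mol or less eight times out of ten; the lower member stays the lower in 294 of 302 pairs that can be ranked; single reaction energies are shifted more, but less than twice as much: 0.5 kcal/mol against 0.3 kcal/mol in the median; the accuracy of the continuum model is not what these counts test.

In this pair the difference changes by 0.1 kcal/mol, within the rule's 0.6 kcal/mol; the ranking is the same both times: the fluoro member lies lower in the gas phase and in the conductor-like model of toluene.

How often such an estimate holds was counted on some computed cases of the class; for further cases it may hold less often.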